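`O=c1o[cH:4][cH:8][cH:3][c:7]1C(F)(F)F.FC(F)(F)[C:9]#[CH:1]>>O=C1O[C@H:4]2[CH:8]=[CH:3][C@:7]1(C(F)(F)F)[CH:1]=[C:9]2C(F)(F)F`

`O=c1o[cH:4][cH:8][cH:3][c:7]1C(F)(F)F.CO[C:9]#[CH:1]>>CO[C:9]1=[CH:1][C@@:7]2(C(F)(F)F)C(=O)O[C@@H:4]1[CH:8]=[CH:3]2`

The two reactions shown share their class: either one, taken from left to right as drawn, is a Diels-Alder reaction of a 2-pyrone with an alkyne.

The trifluoromethyl member and the methoxy member start from one and the same pyrone, a ring with a trifluoromethyl group on C7, the carbon next to the carbonyl. C4 is the ring carbon bonded to the ring oxygen, and C8 and C3 link C4 to C7. The other molecule on the left-hand side is a terminal alkyne, with a hydrogen on C1 and the varied group on C9. On the right-hand side of each reaction stands a single molecule, a bridged bicyclic lactone: the ester link of the pyrone spans a new six-membered ring of carbon atoms. In both reactions the right-hand side has two bonds that the left-hand side lacks, C7-C1 and C4-C9. No link between two atoms is gone, but the drawn bonds of the ring change: C7-C3 drops to a single bond, C8-C4 drops to a single bond, and C3-C8 rises to a double bond. The triple bond C1-C9 of the alkyne is a double bond in the product. The one group that is changed stands on C9: a trifluoromethyl group in the trifluoromethyl member, and a methoxy group, bonded through its oxygen, in the methoxy member. On the left-hand side it sits on an alkyne carbon. On the right-hand side it sits on a ring carbon bonded to C4. On both sides it stands directly on an atom whose bonds change.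

Either member's reaction energy is a difference between the separate, relaxed molecules of the two sides: right-hand side less left-hand side; what is compared throughout is the electronic reaction energy at B3LYP-D3(BJ)/def2-SVP; the four numbers rest on the structures optimised in the gas phase; lower means more negative or less positive, and a lower member is named only where the two differ by more than 1.0 kcal/mol.

In the gas phase the reaction energy of the trifluoromethyl member is -43.9 kcal/mol and that of the methoxy member -47.8 kcal/mol; the methoxy member's reaction energy is the lower of the two, by 3.9 kcal/mol.

In a conductor-like polarizable continuum model of toluene the trifluoromethyl member shows a reaction energy of -42.6 kcal/mol, the methoxy member one of -46.2 kcal/mol; the methoxy member's reaction energy is the lower of the two, by 3.6 kcal/mol.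

On paper, the methoxy member's reaction forwards and the trifluoromethyl member's backwards add up to an exchange, whose energy is the methoxy member's reaction energy less the trifluoromethyl member's.

The shifts from the gas phase to the conductor-like model of toluene are +1.3 kcal/mol (the trifluoromethyl member) and +1.6 kcal/mol (the methoxy member); the difference reads -3.9 kcal/mol in the gas phase and -3.6 kcal/mol in the conductor-like model of toluene and so changes by 0.3 kcal/mol.

The count for this class covers 533 pairs built from 315 reactions: a reaction energy shifts by 1.1 kcal/mol in the median, a difference by 0.3 kcal/mol (sizes only); eight in ten differences change by 0.5 kcal/mol at most; of 414 pairs with a lower member in the gas phase, that member is still the lower in the conductor-like model of toluene in 395, the other one in none, and the call is too close in 19; this pair is part of that count.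

In the case of one more pair from this class, no correction is applied: the difference in the gas phase is taken over in the conductor-like model of toluene, and eight times out of ten that misses by 0.5 kcal/mol or less; the ranking is kept in 395 of 414 ranked pairs; single reaction energies are shifted at least twice as much, 1.1 kcal/mol against 0.3 kcal/mol in the median; the 0.5 kcal/mol reflects how the differences scatter, not how accurate the continuum model is.

For this pair the rule is off by 0.3 kcal/mol, a miss within the 0.5 kcal/mol that covers eight pairs in ten; and the methoxy member keeps the lower reaction energy from the gas phase to the conductor-like model of toluene.

How often such an estimate holds was counted on some computed cases of the class; for further cases it may hold less often.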